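`C/[CH:6]=[CH:3]/C.O=[N+]([O-])c1ccc([C:9](=[O:5])[O:2][OH:7])cc1`

How does the barrier of this oxygen transfer change when the methyl group on C3 of the alkene is replaced by a chlorine?

Let us start with what the drawing gives us: `C/[CH:6]=[CH:3]/C.O=[N+]([O-])c1ccc([C:9](=[O:5])[O:2][OH:7])cc1>>C[C@@H:6]1[C@@H:3](C)[O:7]1.O=[N+]([O-])c1ccc([C:9]([OH:5])=[O:2])cc1`. In the alkene `C/[CH:6]=[CH:3]/C`, C3 and C6 are the two carbons of the double bond, and each carries a methyl group. In the acid `[O:5]=[C:9]([O:2][OH:7])c1ccc([N+](=O)[O-])cc1`, O7 is the outer peroxide oxygen and bears H7. O2 links O7 to the carbonyl carbon C9, and O5 is the carbonyl oxygen. As drawn, C6-O7 and C3-O7 form, O7-O2 and O7-H7 break, H7-O5 forms, C6-C3 and C9-O5 drop to single bonds, and C9-O2 rises to a double bond.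

The second member uses the same acid with the alkene `C/[CH:6]=[CH:3]/Cl`. Its chlorine stands in place of the methyl group on C3, directly on an atom that receives a new bond to oxygen, while C6 keeps its methyl group.

From these structures one would expect the peroxide oxygen to act as an electrophile toward the double bond. The forecaster reasoned that methyl groups on both carbons would leave the double bond well matched to that oxygen. It expected the chlorine to pull on the double bond and deactivate it. The forecaster concluded that the methyl member would have the lower barrier, and it guessed a size for the gap.

Here the level is ωB97M-V/def2-TZVP//B3LYP-D3(BJ)/def2-SVP in the gas phase, energies are told in electronic energy and a barrier is measured from the separated molecules, save where something else is named. As for the ordering of the two members, the blind forecast that the methyl member would have the lower barrier holds: the barrier in electronic energy above the separated molecules at ωB97M-V/def2-TZVP//B3LYP-D3(BJ)/def2-SVP in the gas phase for the chloro member, 23.1 kcal/mol, is higher than that for the methyl member, 18.0 kcal/mol. Concerning the size of the gap, the blind forecast of 4.0 kcal/mol for the gap by which the methyl member would lie below the other, both barriers taken in electronic energy above the separated molecules at ωB97M-V/def2-TZVP//B3LYP-D3(BJ)/def2-SVP in the gas phase, came out 1.1 kcal/mol too small, which counts as a hit. In the calculation, the barrier in electronic energy above the separated molecules at ωB97M-V/def2-TZVP//B3LYP-D3(BJ)/def2-SVP in the gas phase of the chloro member lies 5.1 kcal/mol above that of the methyl member.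

Now let us look inside each transition state. Bond orders are Wiberg bond orders in the IAO basis, at B3LYP-D3(BJ)/def2-SVP. The group was changed on C3. The bond to ask about next is C3-O7. The two members are about the same in the mean share of their change in bond order that the several forming and breaking bonds have made, the share of its change in bond order that C3-O7 has made, the share of its change in bond order that H7-O5 has made, the share of its change in bond order that O7-H7 has made, the share of its change in bond order that O7-O2 has made and the synchronicity, all at the transition state. Its partner at the other carbon is C6-O7, and here the share of its change in bond order that C6-O7 has made at the transition state of the chloro member, 38%, is larger than that at the transition state of the methyl member, 29%.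

Take the methyl member on its own: C6-O7 and C3-O7 are about equally far along at the transition state of the methyl member, and at the transition state of the methyl member, O7-O2 is further along than O7-H7. Now the chloro member: O7-O2 is further along than C3-O7 at the transition state of the chloro member, and at the transition state of the chloro member, O7-H7 is less advanced than O7-O2.

The bond that H7 makes to O5 remains to be placed. At the transition state of the methyl member, O7-O2 is further along than H7-O5, and at the transition state of the chloro member, H7-O5 is less advanced than O7-O2. As for the place of the saddle point on the path, the transition state is early in both members.

The step ends at the epoxide, `C[C@H]1O[C@@H]1C` or `C[C@@H]1O[C@H]1Cl`, beside the carboxylic acid `O=C(O)c1ccc([N+](=O)[O-])cc1`. For the energy of the whole step, the reaction energy in electronic energy between the separate, relaxed molecules of the two sides at ωB97M-V/def2-TZVP//B3LYP-D3(BJ)/def2-SVP in the gas phase for the methyl member, -53.7 kcal/mol, and that for the chloro member, -53.1 kcal/mol, are about the same.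

One pair of barriers remains: the barrier in electronic energy above the separated molecules at B3LYP-D3(BJ)/def2-SVP in the gas phase for the chloro member, 11.7 kcal/mol, is higher than that for the methyl member, 7.6 kcal/mol.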